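Nothing here gets taken on trust, so start with the drawing alone. The step as drawn is `O=C(C(F)(F)F)/[C:4](=[CH:9]\COC[CH:8]=[CH2:2])[CH:6]=[CH2:3]>>O=C(C(F)(F)F)[C:4]1=[CH:6][CH2:3][CH2:2][C@H:8]2COC[C@@H:9]21`. C4 bears the trifluoroacetyl group, attached through its carbonyl carbon, and C4 is doubly bonded to C9 and singly bonded to C6. C6 is doubly bonded to C3, a methylene end, which leaves the chain C3, C6, C4, C9 with two double bonds in a row. C9 bears one hydrogen and a methylene group. That methylene leads through an ether oxygen and a second methylene to C8, and C8 is doubly bonded to C2, the other methylene end. The trifluoroacetyl group sits on an inner atom of the chain, and the oxygen sits in the tether between C9 and C8, on neither of the carbons that bond.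

The step drawn here, read from left to right, is an intramolecular Diels-Alder reaction.

The drawing alone names the bonds: C9-C8 and C3-C2 are new bonds, C4-C6 rises to a double bond, C9-C4 drops to a single bond, C6-C3 drops to a single bond and C8-C2 drops to a single bond. The drawn product holds a six-membered carbon ring fused to a five-membered ring that contains the oxygen. In it C4 keeps the trifluoroacetyl group and is doubly bonded to C6. A drawing carries no energy and no distance, and those are what a sceptic wants to see.

Terms come next: here the level is B3LYP-D3(BJ)/def2-SVP in the gas phase, energies are told in electronic energy and a barrier is measured from the minimum at the reactant end of the path, save where something else is named; the bond orders are of Wiberg's kind, in the IAO basis.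

Take the atoms of the two new bonds, C9 and C8, C3 and C2: how far apart do they stand on the climb? The point at 25% of the stretch of the path in which the bonds change has an electronic energy at B3LYP-D3(BJ)/def2-SVP in the gas phase of 11.2 kcal/mol above the minimum at the reactant end of the path, with 2.41 Å for C9-C8 (bond order 0.13), 2.68 Å for C3-C2 (0.10).

How high is the barrier itself? The calculation gives a 14.9 kcal/mol barrier in electronic energy above the minimum at the reactant end of the path at B3LYP-D3(BJ)/def2-SVP in the gas phase, and beside it stands a 19.8 kcal/mol barrier in electronic energy above the minimum at the reactant end of the path at ωB97M-V/def2-TZVP//B3LYP-D3(BJ)/def2-SVP in the gas phase.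

Where on the stretch does that transition state lie? The transition state lies at 48% of the stretch of the path in which the bonds change.

And what do C9-C8 and C3-C2 look like there? The point at 48% of the stretch of the path in which the bonds change has an electronic energy at B3LYP-D3(BJ)/def2-SVP in the gas phase of 14.9 kcal/mol above the minimum at the reactant end of the path, with 2.14 Å for C9-C8 (bond order 0.36), 2.40 Å for C3-C2 (0.30).

Does that make the transition state early or late? Early or late is judged here by the bond orders: on average the two forming bonds have come 33% of their way at the transition state (early under 40%, late over 60%), which makes it early; the place on the way, in per cent of the stretch, is a second measure. In the calculation, the path runs in one stage.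

What lengths do C9-C8 and C3-C2 reach further along the stretch? The point at 97% of the stretch of the path in which the bonds change has an electronic energy at B3LYP-D3(BJ)/def2-SVP in the gas phase of 26.6 kcal/mol below the minimum at the reactant end of the path, with 1.60 Å for C9-C8 (bond order 0.93), 1.75 Å for C3-C2 (0.93). From the point at 97% of that stretch the energy has 16.1 kcal/mol yet to fall to the minimum at the product end of the path. The step has a reaction energy that comes to -42.7 kcal/mol in electronic energy between the minima at the two ends of the path at B3LYP-D3(BJ)/def2-SVP in the gas phase.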